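`FC(F)[C:3](=[CH2:5])[N-:6][N+:4]#[C:7]c1ccccc1>>FC(F)[C:3]1=[N:6][N:4]=[C:7](c2ccccc2)[CH2:5]1`

`CC(C)O[C:3](=[CH2:5])[N-:6][N+:4]#[C:7]c1ccccc1>>CC(C)O[C:3]1=[N:6][N:4]=[C:7](c2ccccc2)[CH2:5]1`

Read from left to right, both reactions drawn here are of one class: each is a 1,5-electrocyclisation of an N-vinyl nitrile imine.

The two reactants differ in the group on C3 alone: the difluoromethyl member carries a difluoromethyl group there, joined through its carbon, and the isopropoxy member carries an isopropoxy group, joined through its oxygen. The rest of the drawing is common to both members. Each reactant is an open chain of five atoms: C5, C3, N6, N4 and C7. C5 is a terminal methylene carbon, double-bonded to C3. C3 is singly bonded to N6, which bears a formal negative charge. N6 is bonded to N4, which bears a formal positive charge and is triple-bonded to C7, and C7 carries a phenyl ring. In both reactions one bond forms, C7-C5, between the two ends of the chain, and no bond is drawn as breaking. In the same step, C3-C5 drops to a single bond and N6-C3 rises to a double bond, while C7-N4 is triple in the reactant and double in the product. The changed group stands on C3, an atom that neither gains nor loses a neighbour, and C3 lies directly next to C5, which gains the new bond. Each product is a neutral five-membered ring of C3, N6, N4, C7 and C5, with the two nitrogens adjacent, C5 a ring methylene between C3 and C7, the phenyl ring on C7 and the changed group on C3.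

A barrier means, for both members, the height above the reactant at its lowest located minimum; the barriers are given in electronic energy, all of them at B3LYP-D3(BJ)/def2-SVP; both media use one set of geometries, optimised in the gas phase; at 1.0 kcal/mol or less a gap counts as too close to call. In the gas phase, the difluoromethyl member has a barrier of 18.2 kcal/mol and the isopropoxy member one of 14.6 kcal/mol, a gap of 3.6 kcal/mol with the isopropoxy member as the lower. In a conductor-like polarizable continuum model of acetonitrile one finds a barrier of 17.7 kcal/mol for the difluoromethyl member and of 15.3 kcal/mol for the isopropoxy member, a gap of 2.4 kcal/mol with the isopropoxy member as the lower. The change from the gas phase to the conductor-like model of acetonitrile moves the difluoromethyl member's barrier by -0.5 kcal/mol and the isopropoxy member's by +0.7 kcal/mol; the gap between the two, counted as the isopropoxy member's barrier less the difluoromethyl member's, changes from -3.6 kcal/mol to -2.4 kcal/mol, by 1.2 kcal/mol. With 86 pairs of 59 reactions of this class counted, 0.5 kcal/mol is the median size of a barrier's move and 0.4 kcal/mol that of a gap's; eight of ten gaps move by 0.7 kcal/mol or less; among the 41 pairs with a called gap in the gas phase the order is the same in the conductor-like model of acetonitrile for 29, the other way round for none and too close to call for 12; this pair is among those counted. Turning to a further pair of the class, take the gap in the gas phase as the estimate of the gap in the conductor-like model of acetonitrile, usually to within 0.7 kcal/mol; the barriers themselves move somewhat further: 0.5 kcal/mol in the median against 0.4 kcal/mol, less than twice as far; the 0.7 kcal/mol comes from the spread of the gaps' moves and says nothing of the error of the continuum model. Here the gap moves by 1.2 kcal/mol, which is beyond the allowance of 0.7 kcal/mol; the pair's order holds: the isopropoxy member has the lower barrier in the gas phase and in the conductor-like model of acetonitrile.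

How often such an estimate holds was counted on some computed cases of the class; for further cases it may hold less often.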